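A: Read `FC(F)(F)[C:9]([O:7][C@H:4](Cc1ccccc1)[CH:2]=[CH2:6])=[NH:3]>>FC(F)(F)[C:9](=[O:7])[NH:3][CH2:6]/[CH:2]=[CH:4]/Cc1ccccc1` from left to right: N3-C6 forms and O7-C4 breaks.

B: And the other four bonds along that chain of atoms?

A: C9-O7 rises to a double bond and C4-C2 rises to a double bond, while N3-C9 drops to a single bond and C2-C6 drops to a single bond. As drawn, from left to right, this step is a [3,3]-sigmatropic rearrangement of an allylic imidate to an amide (the Overman type).

B: So the nitrogen ends up on the methylene end, C6, and O7 keeps only C9 as its neighbour?

A: Yes. The trifluoromethyl group stays on C9 and the benzyl group stays on C4. C4 is a stereocentre in the reactant, and in the product it belongs to the double bond, drawn trans.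

B: On which structures do the energies rest?

A: The saddle point and the minima on both sides were optimised at B3LYP-D3(BJ)/def2-SVP, in the gas phase. Every other level here is a single point on those geometries. At the saddle point the reacting atoms form a ring of six atoms, a chair.

B: How high is that saddle point, what is the energy of the whole step, and how far does each number differ from level to level?

A: Barriers are counted from the reactant at its lowest located minimum; unless something else is named they are given in electronic energy, in the gas phase, at B3LYP-D3(BJ)/def2-SVP. For this step the calculation gives a barrier of 32.0 kcal/mol in electronic energy above the reactant at its lowest located minimum at B3LYP-D3(BJ)/def2-SVP in the gas phase. Over the whole step it finds a reaction energy of -16.7 kcal/mol in electronic energy between the separate, relaxed molecules of the two sides at B3LYP-D3(BJ)/def2-SVP in the gas phase.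

B: Take the other levels one functional after another. What is the barrier at the first of them?

A: On those geometries the calculation has a barrier of 29.7 kcal/mol in electronic energy above the reactant at its lowest located minimum at B3LYP/6-31G(d)//B3LYP-D3(BJ)/def2-SVP in the gas phase. The whole step comes to a reaction energy of -18.8 kcal/mol in electronic energy between the separate, relaxed molecules of the two sides at B3LYP/6-31G(d)//B3LYP-D3(BJ)/def2-SVP in the gas phase.

B: Which way is the shift, and how large?

A: In electronic energy in the gas phase, the change from B3LYP-D3(BJ)/def2-SVP to B3LYP/6-31G(d)//B3LYP-D3(BJ)/def2-SVP lowers the barrier, counted from the reactant at its lowest located minimum, by 2.3 kcal/mol.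

B: Next come the two levels that share a basis set and carry different functionals. What does the first of them give?

A: On the same geometries it gives a barrier of 37.5 kcal/mol in electronic energy above the reactant at its lowest located minimum at M06-2X/def2-TZVP//B3LYP-D3(BJ)/def2-SVP in the gas phase. For the whole step there is a reaction energy of -14.5 kcal/mol in electronic energy between the separate, relaxed molecules of the two sides at M06-2X/def2-TZVP//B3LYP-D3(BJ)/def2-SVP in the gas phase. In electronic energy in the gas phase, the change from B3LYP-D3(BJ)/def2-SVP to M06-2X/def2-TZVP//B3LYP-D3(BJ)/def2-SVP raises the barrier, counted from the reactant at its lowest located minimum, by 5.6 kcal/mol.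

B: And the second of them?

A: On those geometries this one gives a barrier of 35.7 kcal/mol in electronic energy above the reactant at its lowest located minimum at ωB97X-D/def2-TZVP//B3LYP-D3(BJ)/def2-SVP in the gas phase. The whole step stands at a reaction energy of -17.6 kcal/mol in electronic energy between the separate, relaxed molecules of the two sides at ωB97X-D/def2-TZVP//B3LYP-D3(BJ)/def2-SVP in the gas phase. In electronic energy in the gas phase, the change from B3LYP-D3(BJ)/def2-SVP to ωB97X-D/def2-TZVP//B3LYP-D3(BJ)/def2-SVP raises the barrier, counted from the reactant at its lowest located minimum, by 3.7 kcal/mol.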